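Seeing `N#COCOO` go to `C=O` and `N#COO`, the forecaster thought of a group transfer through a small ring. The labelled reaction is `N#[C:4][O:5][CH2:1][O:7]O>>[O:5]=[CH2:1].N#[C:4][O:7]O`. The cyano carbon C4 sits on O5 in the reactant and on the peroxide oxygen O7 in the product. C1 is the methylene carbon between O5 and O7, and it leaves with O5 as the carbonyl compound. The reacting atoms are C1, O5, C4 and O7.

The forecaster reasoned that the cyano carbon could accept a lone pair from O7, which should soften the climb. It reasoned too that such a small ring would be costly and that the lone pair would have to approach at an awkward angle. The forecaster argued that two bonds to oxygen would have to be paid for before the carbonyl and the new bond could pay anything back. From this the forecaster concluded that the barrier should be that of a thermally demanding rearrangement. For the geometry, the forecaster judged that cleaving C1-O7 would be the main cost, so this bond should be stretched the more of the two. O5-C4 was expected to be stretched less, since the forecaster pictured the cyano carbon staying partly bonded to both oxygens during the transfer. With both old bonds partly gone and the new one partly made, the saddle point was expected to lie midway along the path.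

Now to the calculation, geometry before energy. In the optimised reactant one finds O5-C4 measuring 1.29 Å at the reactant end of the path and C1-O7 measuring 1.37 Å. At the saddle point the bond from the cyano carbon to its old oxygen appears as O5-C4 measuring 1.65 Å at the transition state. On that distance, the forecast of 1.75 Å for O5-C4 was 0.10 Å too long, which counts as a hit. The methylene carbon's bond to the peroxide oxygen comes out as C1-O7 measuring 1.75 Å. The forecast of 1.95 Å for C1-O7 was 0.20 Å too long. The new bond shows up as O7-C4 measuring 1.50 Å, to be set beside O7-C4 measuring 1.29 Å at the product end of the path.

How far has each bond come? A word on definitions: charges are IAO charges and bond orders are Wiberg bond orders in the IAO basis, at B3LYP-D3(BJ)/def2-SVP. By that count O5-C4 stands at 54% of its change in bond order at the transition state, and C1-O7 stands at 51% of its change in bond order. For the new bond, O7-C4 stands at 64% of its change in bond order. Over the set, the three forming and breaking bonds have made 56% of their change in bond order on average. The calculation also reports a synchronicity of 0.93 at the transition state, and the path has a single stage. As to where the saddle point lies, the blind forecast that the transition state would be central holds: the saddle point is central.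

That leaves the energy. For the convention, energies are given in electronic energy at ωB97M-V/def2-TZVP//B3LYP-D3(BJ)/def2-SVP in the gas phase, unless something else is named, and a barrier is counted from the minimum at the reactant end of the path. The products lie at a 23.3 kcal/mol reaction energy in electronic energy between the minima at the two ends of the path at ωB97M-V/def2-TZVP//B3LYP-D3(BJ)/def2-SVP in the gas phase. The climb to the four-atom ring is computed as a 72.4 kcal/mol barrier in electronic energy above the minimum at the reactant end of the path at ωB97M-V/def2-TZVP//B3LYP-D3(BJ)/def2-SVP in the gas phase. Against this figure, the blind forecast of 40.0 kcal/mol for the barrier in electronic energy above the minimum at the reactant end of the path at ωB97M-V/def2-TZVP//B3LYP-D3(BJ)/def2-SVP in the gas phase was 32.4 kcal/mol too low.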